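`C[C:2]#[N+:1][S-:6].C[N:8]=[CH2:7]>>C[C:2]1=[N:1][S:6][CH2:7][N:8]1C`

`[CH:2]#[N+:1][S-:6].C[N:8]=[CH2:7]>>C[N:8]1[CH:2]=[N:1][S:6][CH2:7]1`

One class holds both reactions shown: taken from left to right as drawn, either one is a 1,3-dipolar cycloaddition of a nitrile sulfide to an imine.

The two reactions differ at C2: the methyl member carries a methyl group there and the hydrogen member a hydrogen, on the left-hand side and on the right-hand side alike, and C2 is itself an atom whose bonds change. The left-hand side of each reaction holds two molecules: the nitrile sulfide, a chain of C2, N1 and S6 with formal charges on N1 and S6, and the imine, with N8 double-bonded to C7. The right-hand side holds one uncharged molecule, a five-membered ring running C2, N1, S6, C7, N8. Two bonds stand there that the left-hand side does not have: C2-N8 and S6-C7. What is gone is one bond each from two others: C2-N1, triple on the left, is double on the right, and N8-C7, double on the left, drops to a single bond.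

Either member's reaction energy is a difference between the separate, relaxed molecules of the two sides: right-hand side less left-hand side; the four reaction energies are computed at B3LYP-D3(BJ)/def2-SVP for the gas phase; structures are not part of the comparison: reactants and products are those of B3LYP-D3(BJ)/def2-SVP, and so are the harmonic frequencies; a difference of 1.0 kcal/mol or less is too close to call; above that, the lower reaction energy is the more negative or less positive one; the conditions behind a free energy are an ideal gas at 1 atm for each molecule, and 298.15 K; a product that is one molecule has less free motion than the two reactants had, and only the free energy counts that loss of entropy. In electronic energy the methyl member shows a reaction energy of -42.8 kcal/mol, the hydrogen member one of -46.5 kcal/mol; the hydrogen member's reaction energy is the lower of the two, by 3.7 kcal/mol. The methyl member's reaction energy in free energy amounts to -26.6 kcal/mol, the hydrogen member's to -30.8 kcal/mol, so that the hydrogen member lies 4.2 kcal/mol lower. The hydrogen member's reaction energy less the methyl member's equals the energy of an exchange on paper, in which the hydrogen member's reaction runs forwards and the methyl member's backwards. The shifts from electronic energy to free energy are +16.2 kcal/mol (the methyl member) and +15.7 kcal/mol (the hydrogen member); the difference reads -3.7 kcal/mol in electronic energy and -4.2 kcal/mol in free energy and so changes by 0.5 kcal/mol. The count for this class covers 71 pairs built from 58 reactions: this change of the kind of energy shifts a reaction energy by 17.4 kcal/mol and the difference within a pair by 0.6 kcal/mol, median sizes; in eight pairs out of ten the difference changes by at most 1.9 kcal/mol; of 54 pairs with a lower member in electronic energy, that member is still the lower in free energy in 49, the other one in none, and the call is too close in 5; this pair was itself counted for the class. Looking ahead to the next pair of this class, the difference in electronic energy serves as the estimate in free energy, to within 1.9 kcal/mol eight times out of ten; in 49 of the 54 ranked pairs the lower member stays the same; a difference changes by 0.6 kcal/mol in the median, a reaction energy on its own shifts by 17.4 kcal/mol: at least twice as much; what is measured is the change of the kind of energy, not the error of the harmonic treatment. For this pair the rule is off by 0.5 kcal/mol, a miss within the 1.9 kcal/mol that covers eight pairs in ten; in electronic energy as in free energy, the lower reaction energy belongs to the hydrogen member.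

How often such an estimate holds was counted on some computed cases of the class; for further cases it may hold less often.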